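Here is the trimethylsilyl member on the board, `C[Si](C)(C)[c:9]1[cH:7][cH:5]o[cH:8]1.FC[CH:4]=[O:6]>>C[Si](C)(C)[C:9]1=[CH:7][C@@H:5]2O[C@H:8]1[C@H:4](CF)[O:6]2`, and the bonds to name are C8-C4 and C5-O6, the two that form. Let us read the drawing slowly, with the labels in hand. The five-membered ring `C[Si](C)(C)[c:9]1[cH:7][cH:5]o[cH:8]1` holds one oxygen and four carbons. C8 and C5 are the two carbons bound to that oxygen, C9 is joined to C8 and C7, and C7 is joined to C5. The partner `[O:6]=[CH:4]CF` brings a carbonyl group, C4 doubly bound to O6, with a fluoromethyl group on C4. We connect C4 to C8 and O6 to C5, and the two molecules are tied at both ends.

What has to give way to pay for those two connections? We push the electron pairs around the drawing. C4-O6 drops to a single bond. Inside the old ring, C8-C9 drops to a single bond, C7-C5 drops to a single bond, and C9-C7 rises to a double bond. The ring oxygen keeps both of its bonds and ends up as a bridge between C8 and C5, and C5 now carries two oxygens. Counting around the atoms that take part, C4, C8, C9, C7, C5 and O6, we get a ring of six atoms at the transition state, and all four members share it.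

The partner is the same throughout, and what varies is the group on C9. Beside the trimethylsilyl compound we now draw the methoxy member `CO[c:9]1[cH:7][cH:5]o[cH:8]1`, the phenyl member `c1ccc(-[c:9]2[cH:7][cH:5]o[cH:8]2)cc1` and the bromo member `Br[c:9]1[cH:7][cH:5]o[cH:8]1`. Each keeps the same labels at the reacting atoms, and the same two bonds form. Where does the group stand? C9 is one bond from C8, where the new carbon-carbon bond closes, and two bonds from C5, where the new carbon-oxygen bond closes. C9 itself takes on no new bond. In every product the group stands on the double bond C9-C7.

The atom bound to C9 is oxygen in the methoxy member, carbon in the phenyl member, silicon in the trimethylsilyl member and bromine in the bromo member. The bromo member puts one lone atom there. The other three carry something behind that atom: a methyl group behind the oxygen, three methyl groups behind the silicon, a six-membered ring behind the carbon.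

We have three questions for the board. How high is the climb for each group on C9? What do the two forming bonds look like at the saddle point, member by member? And what is the energy difference between the two sides of the reaction?

Before we write an energy, one convention: what follows is electronic energy at ωB97M-V/def2-TZVP on geometries from B3LYP-D3(BJ)/def2-SVP in the gas phase, with each barrier counted from the separated molecules, wherever nothing else is named. The calculation places the four members on the board, in rising order of the barrier in electronic energy above the separated molecules at ωB97M-V/def2-TZVP//B3LYP-D3(BJ)/def2-SVP in the gas phase: the methoxy member, 15.9 kcal/mol; the phenyl member, 18.8 kcal/mol; the trimethylsilyl member, 20.0 kcal/mol, and the bromo member, 20.3 kcal/mol, about the same. The span we have to think about is a range of 4.4 kcal/mol between the lowest and the highest value of the barrier in electronic energy above the separated molecules at ωB97M-V/def2-TZVP//B3LYP-D3(BJ)/def2-SVP in the gas phase in the series.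

Now the saddle point. For every word on how far a bond has come, we keep one convention: bond orders are Wiberg bond orders in the IAO basis, at B3LYP-D3(BJ)/def2-SVP. Where on the path does the saddle point lie? The transition state is central in all four members. What distances do we find across the two gaps? The optimised structures have lengths of 1.85 Å for C8-C4 and 2.02 Å for C5-O6 at the transition state of the trimethylsilyl member and lengths of 1.82 Å for C8-C4 and 2.05 Å for C5-O6 at the transition state of the methoxy member. The remaining pair of structures has lengths of 1.84 Å for C8-C4 and 2.05 Å for C5-O6 at the transition state of the phenyl member and lengths of 1.86 Å for C8-C4 and 2.02 Å for C5-O6 at the transition state of the bromo member.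

Which of the two new bonds has come further? At the transition state of the trimethylsilyl member, C8-C4 is further along than C5-O6, and C8-C4 is further along than C5-O6 at the transition state of the methoxy member. Likewise, C8-C4 is further along than C5-O6 at the transition state of the phenyl member, and C8-C4 is further along than C5-O6 at the transition state of the bromo member. How evenly do the two change? The calculation assigns a synchronicity of 0.77 at the transition state of the trimethylsilyl member and a synchronicity of 0.72 at the transition state of the methoxy member. Alongside stand a synchronicity of 0.73 at the transition state of the phenyl member and a synchronicity of 0.77 at the transition state of the bromo member.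

Now the reaction energies. We write down a reaction energy of -1.8 kcal/mol in electronic energy between the separate, relaxed molecules of the two sides at ωB97M-V/def2-TZVP//B3LYP-D3(BJ)/def2-SVP in the gas phase for the trimethylsilyl member. Next comes a reaction energy of -6.9 kcal/mol in electronic energy between the separate, relaxed molecules of the two sides at ωB97M-V/def2-TZVP//B3LYP-D3(BJ)/def2-SVP in the gas phase for the methoxy member. The calculation then adds a reaction energy of -3.7 kcal/mol in electronic energy between the separate, relaxed molecules of the two sides at ωB97M-V/def2-TZVP//B3LYP-D3(BJ)/def2-SVP in the gas phase for the phenyl member. Beside these stands a reaction energy of -2.7 kcal/mol in electronic energy between the separate, relaxed molecules of the two sides at ωB97M-V/def2-TZVP//B3LYP-D3(BJ)/def2-SVP in the gas phase for the bromo member. Does the reaction energy go along with the barrier here? Among the four members, in every pair that differs in both, the lower barrier in electronic energy above the separated molecules at ωB97M-V/def2-TZVP//B3LYP-D3(BJ)/def2-SVP in the gas phase goes with the lower reaction energy between the separate, relaxed molecules of the two sides; in one further pair the barrier differs though the reaction energy does not.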